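`C[C:9](N)=[O:6].O=[CH:8][CH3:3]`

The bonds you have to make and break all lie among four atoms, C9, O6, C8 and C3: `C[C:9](N)=[O:6].O=[CH:8][CH3:3]>>C[C:9](N)([O:6][CH:8]=O)[CH3:3]`. In this step, as in every member of its class, a carbon-carbon bond forms, a carbon-oxygen bond forms, a carbon-carbon bond breaks and a carbon-oxygen double bond becomes a single bond; the members are steps that start from two molecules, all from a public data set and recomputed here. For the class it counts which bonds change and which of them share an atom, nothing else in the molecules; no member has more than 10 non-hydrogen atoms.

What are you looking at? One molecule, `C[C:9](N)=[O:6]`, is acetamide: C9 is its carbonyl carbon, bound to a methyl group, to an amino group and, by a double bond, to O6. The other, `[CH3:3][CH:8]=O`, is acetaldehyde: its carbonyl carbon C8 carries one hydrogen and a doubly bound oxygen with no label, and its methyl carbon is C3. Are there any formal charges to keep track of? None: each species is drawn neutral.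

Now take the bonds one at a time, and ask what each atom gains or gives up. C3-C8 breaks, and that parts the methyl group from the aldehyde carbon. C9-C3 forms, which places that methyl group on the amide carbon. C8-O6 forms, which links the aldehyde carbon to the amide oxygen. C9-O6 drops to a single bond. Which atoms make up the ring at the saddle point? C9, C3, C8 and O6, a ring of four atoms.

What is new in `C[C:9]([CH3:3])(N)[O:6][CH:8]=O`? C9 now bears two methyl groups, the amino group and O6, and O6 carries the formyl group of C8, which makes the product an ester of formic acid.

One level throughout, B3LYP-D3(BJ)/def2-SVP, geometries and harmonic frequencies included; 298.15 K, ideal gases at 1 atm each; in this class two molecules meet at the saddle point; each barrier is taken from the separated molecules. The Gibbs free energy of activation is the electronic barrier plus the changes in zero-point energy and thermal enthalpy, plus the entropy term, which is minus the temperature times the change in entropy. In free energy the barrier of this step reads 77.7 kcal/mol, in electronic energy 62.5 kcal/mol: they differ by the correction, +15.2 kcal/mol. The entropy term alone comes to +15.3 kcal/mol: at the saddle point two molecules move as one unit, and free motion has turned into vibration. Among 72 steps of this class the correction runs from +11.1 kcal/mol to +15.2 kcal/mol in four cases of five, with +13.2 kcal/mol as its median; the step told here lies at the upper end of that range. With 13.2 kcal/mol added, the electronic barrier met the barrier in free energy within 2.1 kcal/mol in at least four of five counted steps; the same serves for a further step of the class. The rule's answer for this step is 75.7 kcal/mol, the calculated barrier 77.7 kcal/mol; they part by 2.0 kcal/mol: inside the margin.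

How often such an estimate holds was counted on some computed cases of the class; for further cases it may hold less often.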